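I start with what the forecaster could see. It saw the drawn structures, the list of bonds that change, the method and the medium. It saw no energy, no length and no bond order from the calculation.

Let me read the same structures. The reactant is `C[C@@H](NN)C(=O)O`, with labels `C[C@H:4]([C:7](=O)O)[NH:2][NH2:8]`. C4 carries a methyl group, the carboxyl carbon C7 and the nitrogen N2. N2 carries the terminal nitrogen N8. The products are `[H]/[N:2]=[CH:4]\C` and `[NH2:8][C:7](=O)O`. So I can write down what must happen. C7-N8 forms. C4-C7 breaks. N2-N8 breaks. C4-N2 rises to a double bond. The four atoms C4, C7, N8 and N2 make up the reacting ring. I commit to that bookkeeping and move on.

Now the forecaster's reasoning about the barrier. The forecaster reasoned that three bonds would have to change in one motion around a tight four-membered array. It expected poor overlap for a carbon that migrates from carbon to nitrogen. The forecaster thought that the groups would give the migration no real help. It reasoned that the migrating carbon would rather accept a nucleophile than bridge two centres. It expected only mild support from the methyl group for the developing imine carbon. The forecaster argued that the medium would offer no aid to any charge separation. It therefore expected a barrier above those of ordinary organic rearrangements.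

Next, its reasoning about the geometry. The forecaster pictured bond making and bond breaking as roughly balanced at the saddle point. It expected the forming bond to N8 to be still long there. It expected the bond between the two nitrogens to be stretched but not severed. The forecaster thought that the energy released would pull the saddle point toward the reactant side, while it thought that the tight ring would push the other way. It guessed a central transition state.

Now I turn to the computed saddle point, one bond at a time. I take the forming bond. The optimised structure has C7-N8 at 1.55 Å at the transition state, against C7-N8 at 1.35 Å at the product end of the path. On this distance, the blind forecast of 1.95 Å for C7-N8 at the transition state came out 0.40 Å too long.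

Then the bond between the nitrogens. It begins with N2-N8 at 1.42 Å at the reactant end of the path, and the saddle point shows N2-N8 at 1.91 Å at the transition state. The forecast of 1.75 Å for N2-N8 came out 0.16 Å too short.

The third bond joins C4 and C7. In the calculation I find C4-C7 at 1.53 Å at the reactant end of the path and C4-C7 at 1.81 Å at the transition state.

How far has each bond come? I need a convention for that: by bond order is meant the Wiberg bond order in the IAO basis, by charge the IAO charge, at B3LYP-D3(BJ)/def2-SVP. With it, C7-N8 has made 65% of its change in bond order at the transition state, and C4-C7 has made 40% of its change in bond order. For the nitrogens, N2-N8 has made 50% of its change in bond order. Two of the bond orders can be set side by side: the bond order of C4-C7 at the transition state, 0.55, and that of N2-N8, 0.54, are about the same. The bond from C4 to N2 shows a C4-N2 bond order of 1.24 at the transition state. As for the sequence, along the path C4-C7 lags behind C7-N8, and along the path C7-N8 changes before N2-N8. Also, the path runs in one stage.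

Where does the saddle point stand along the way? On average the three forming and breaking bonds stand at 52% of their change in bond order at the transition state. Regarding its position, the blind forecast that the transition state would be central holds: the saddle point is central.

The energy is left. The convention comes before the number: barriers are counted from the minimum at the reactant end of the path; unless something else is named they are given in electronic energy, in the gas phase, at ωB97M-V/def2-TZVP//B3LYP-D3(BJ)/def2-SVP. Between the two ends of the path the calculation gives a -22.5 kcal/mol reaction energy in electronic energy between the minima at the two ends of the path at ωB97M-V/def2-TZVP//B3LYP-D3(BJ)/def2-SVP in the gas phase. The climb comes out as a barrier of 71.5 kcal/mol in electronic energy above the minimum at the reactant end of the path at ωB97M-V/def2-TZVP//B3LYP-D3(BJ)/def2-SVP in the gas phase. For that height, the blind forecast of 52.0 kcal/mol for the barrier in electronic energy above the minimum at the reactant end of the path at ωB97M-V/def2-TZVP//B3LYP-D3(BJ)/def2-SVP in the gas phase came out 19.5 kcal/mol too low.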